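I start with the drawing and read off what sits where: `[CH:4]#[N+:9][CH2-:6].CN(c1ccccc1)[C:7]#[N:3]>>CN(c1ccccc1)[C:7]1=[N:3][CH2:6][N:9]=[CH:4]1`. The step drawn here, read from left to right, is a 1,3-dipolar cycloaddition of a nitrile ylide to a nitrile. Partner A is `[CH:4]#[N+:9][CH2-:6]`, which bears C4, C6 and N9, and partner B is `CN([C:7]#[N:3])c1ccccc1`, which bears N3 and C7. In partner A, C4 carries one hydrogen and is triply bonded to N9. N9 has the formal positive charge. C6 is a methylene end with the formal negative charge, and it is joined to N9. In partner B, C7 and N3 make up the cyano group. C7 also bears a nitrogen with a methyl group and a phenyl ring on it. N3 carries nothing else.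

Now I compare the two sides. On the right, C4 is bonded to C7 and C6 is bonded to N3. So C4-C7 forms and C6-N3 forms: two new bonds. The product has a ring of five atoms. C7-N3 and C4-N9 are each drawn triple on the left and double on the right.

That leaves me four questions. How long are the new bonds at the saddle point? How far has each one come? Which partner gives up electrons? How high is the climb?

I take the lengths. The optimised saddle point has C4-C7 at 2.23 Å and C6-N3 at 2.47 Å at the transition state. For scale, I set beside them C4-C7 measuring 1.50 Å at the product end of the path and C6-N3 measuring 1.44 Å.

Lengths alone leave the second question open, so I turn to bond orders. The bond orders are of Wiberg's kind, in the IAO basis and the charges are IAO charges, at B3LYP-D3(BJ)/def2-SVP. The saddle point has a C4-C7 bond order of 0.28 at the transition state and a C6-N3 bond order of 0.19. The two forming bonds have made 22% of their change in bond order on average. What of C7-N3 and N9-C6? Here the saddle point has a C7-N3 bond order of 2.50 and an N9-C6 bond order of 1.56. I can now place the saddle point on the path: the transition state is early. I also note the shape of the path: along the path the bonds change in one stage.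

Next, the electrons. Partner A has given up 0.18 e of charge at the transition state, and partner B has taken up 0.18 e of charge at the transition state. The frontier orbitals come next: the gap from the HOMO of partner A to the LUMO of partner B at B3LYP-D3(BJ)/def2-SVP, 5.2 eV, is smaller than the gap from the HOMO of partner B to the LUMO of partner A at B3LYP-D3(BJ)/def2-SVP, 5.8 eV.

Now I can turn to energies. Barriers are counted from the separated molecules; unless something else is named they are given in electronic energy, in the gas phase, at PBE0-D3(BJ)/def2-TZVP//B3LYP-D3(BJ)/def2-SVP. The calculation gives a barrier of 7.6 kcal/mol in electronic energy above the separated molecules at PBE0-D3(BJ)/def2-TZVP//B3LYP-D3(BJ)/def2-SVP in the gas phase.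

What does it cost to bend each partner into shape, and what comes back? The 10.5 kcal/mol of electronic energy to distort partner A, the 11.5 kcal/mol of electronic energy to distort partner B and the electronic interaction energy of -15.0 kcal/mol between them add up to the barrier of 7.0 kcal/mol in electronic energy above the separated molecules at B3LYP-D3(BJ)/def2-SVP in the gas phase.

One question remains: where does the step end? I end on a reaction energy in electronic energy between the separate, relaxed molecules of the two sides at PBE0-D3(BJ)/def2-TZVP//B3LYP-D3(BJ)/def2-SVP in the gas phase that comes to -74.9 kcal/mol.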